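All the forecaster could see was the drawing of the reaction and the list of bonds that change; no number from the calculation reached it. Here is the drawing: `FC(F)(F)[C:1]([CH:4]=[CH2:3])=[CH2:6].Fc1cccc(C[CH:5]=[O:2])c1>>Fc1cccc(C[C@H:5]2[CH2:3][CH:4]=[C:1](C(F)(F)F)[CH2:6][O:2]2)c1`.

The step drawn here, read from left to right, is a hetero-Diels-Alder reaction of a diene with a heterodienophile.

Partner A is `[CH2:3]=[CH:4][C:1](=[CH2:6])C(F)(F)F`, which bears C1, C3, C4 and C6, and partner B is `[O:2]=[CH:5]Cc1cccc(F)c1`, which bears O2 and C5.

Follow the labels and the ring falls out of the drawing. C3 bonds to C5 and C6 bonds to O2, and those are the two new bonds. The product ring holds six atoms, running C5, C3, C4, C1, C6, O2 and back to C5. C4-C1 rises to a double bond, C3-C4 drops to a single bond, C1-C6 drops to a single bond, and C5-O2 drops to a single bond. The trifluoromethyl group stays on C1 and the fluorobenzyl arm stays on C5. The drawing says nothing about energy, about lengths at the saddle point or about how far each bond has come by then.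

What should such a step cost, and what should its saddle point look like? The forecaster thought an unactivated aldehyde would be a poor partner for a diene. It reasoned that the trifluoromethyl group would drain electron density from the diene, so that neither electronic pairing would be a good one. The forecaster assumed that no catalyst and no solvent would be there to ease the polarized transition state. It expected this mismatch to push the barrier up.

On the two new bonds, the forecaster reasoned that the carbonyl carbon would be the electrophilic site. C3 should be the more electron-rich end of the diene, and it should close hard on C5. The forecaster pictured C6 as electron-poor next to the carbon bearing the trifluoromethyl group. It expected O2 to be a weak partner for C6, and it expected C6-O2 to trail C3-C5 and stay considerably longer at the transition state. The forecaster concluded that the two bonds taken together would place the transition state midway along the path, which would make it central.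

Now to the calculation. The saddle point carries a single imaginary frequency of 536i cm-1, and along the path the bonds change in one stage.

Energy is the first question. Unless something else is named, barriers are counted from the separated molecules and given in electronic energy, in the gas phase, at ωB97X-D/def2-SVP//B3LYP-D3(BJ)/def2-SVP. The path computed for this step runs through the exo saddle point, though the endo one is lower in energy. The whole step, from start to finish, comes to a reaction energy of -37.0 kcal/mol between the separate, relaxed molecules of the two sides, in electronic energy at ωB97X-D/def2-SVP//B3LYP-D3(BJ)/def2-SVP in the gas phase.

What does the climb cost each molecule? The climb can be split between the two molecules and their contact: the 25.0 kcal/mol of electronic energy to distort partner A, the 13.9 kcal/mol of electronic energy to distort partner B and the electronic interaction energy of -21.8 kcal/mol between them add up to the barrier of 17.1 kcal/mol in electronic energy above the separated molecules at B3LYP-D3(BJ)/def2-SVP in the gas phase. The electronic distortion energy of partner B at B3LYP-D3(BJ)/def2-SVP in the gas phase, 13.9 kcal/mol, is smaller than that of partner A, 25.0 kcal/mol. As for how the frontier orbitals of the two partners line up, the gap from the HOMO of partner B to the LUMO of partner A at B3LYP-D3(BJ)/def2-SVP, 5.3 eV, is smaller than the gap from the HOMO of partner A to the LUMO of partner B at B3LYP-D3(BJ)/def2-SVP, 6.2 eV.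

The barrier itself comes next. Level after level on the same structures (the saddle point and the minima on both sides, from B3LYP-D3(BJ)/def2-SVP), the barrier in electronic energy above the separated molecules in the gas phase reads 17.1 kcal/mol at B3LYP-D3(BJ)/def2-SVP, 16.5 kcal/mol at B3LYP-D3(BJ)/6-31G(d), 23.5 kcal/mol at M06-2X/def2-TZVP, 23.1 kcal/mol at ωB97M-V/def2-TZVP and 20.4 kcal/mol at ωB97X-D/def2-SVP. The blind forecast of 28.0 kcal/mol for the barrier in electronic energy above the separated molecules at ωB97X-D/def2-SVP//B3LYP-D3(BJ)/def2-SVP in the gas phase lies 7.6 kcal/mol over the calculated value.

Next, the two new bonds at the saddle point. For the carbon-carbon bond, the optimised structure has C3-C5 at 2.08 Å at the transition state. The forecast of 2.05 Å for C3-C5 is 0.03 Å shorter than the calculated value and counts as a hit. For comparison, the finished ring has C3-C5 at 1.53 Å at the product end of the path.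

Then the carbon-oxygen bond: the computed structure has C6-O2 at 1.99 Å at the transition state. The forecast of 2.50 Å for C6-O2 is 0.51 Å longer than the calculated value. The finished ring likewise carries C6-O2 at 1.40 Å at the product end of the path.

How far has each bond come, and where has the charge gone? The bond orders are of Wiberg's kind, in the IAO basis and the charges are IAO charges, at B3LYP-D3(BJ)/def2-SVP. Between the two molecules, partner A has given up 0.16 e of charge at the transition state, and partner B has taken up 0.16 e of charge at the transition state.

The saddle point shows a C3-C5 bond order of 0.44 at the transition state and a C6-O2 bond order of 0.38. The old framework has a C4-C1 bond order of 1.37, a C3-C4 bond order of 1.45 and a C1-C6 bond order of 1.43. The carbonyl unit has a C5-O2 bond order of 1.44.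

C3-C5 makes up 57% of the stretching of the two forming bonds in the imaginary mode, and C6-O2 makes up 43% of the stretching of the two forming bonds in the imaginary mode. Progress comes in percent: C3-C5 has covered 45% of the way to its product bond order at the transition state, and C6-O2 has covered 38% of the way to its product bond order. On average the two forming bonds stand at 42% of their change in bond order. The blind forecast that the transition state would be central holds: the transition state is central.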